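Student: In `[H]/[N:6]=[CH:1]\[NH:2][C:3](N)=O>>[H]/[N:2]=[CH:1]/[NH:6][C:3](N)=O`, what has to happen for the carbamoyl carbon to change its nitrogen, and how high is the barrier?

Tutor: Read the drawing before anything else. The reactant is `[H]/[N:6]=[CH:1]\[NH:2][C:3](N)=O`. C1 is a carbon with one hydrogen, and it sits between two nitrogens. N6 is the imine nitrogen, double-bonded to C1 and carrying one hydrogen. N2 is an amine nitrogen with one hydrogen, single-bonded to C1 and to C3. C3 is a carbonyl carbon that also bears an amino group. In the product, `[H]/[N:2]=[CH:1]/[NH:6][C:3](N)=O`, the two nitrogens have swapped their roles. C3-N6 forms and N2-C3 breaks. N2-C1 rises to a double bond, and C1-N6 drops to a single bond. The reacting atoms C3, N2, C1 and N6 form a ring of four atoms at the transition state.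

What would one expect from the structures alone? The forecaster reasoned that the in-plane lone pair of N6 could attack the carbonyl carbon C3. It thought that the small ring would cost energy. It also reasoned that the amino group on C3 should make this carbon a poorer target for attack, and that the conjugation of N2 with C3 would be given up. The forecaster argued that the attack of N6 has to develop well before N2-C3 is released, so it expected the forming bond to be the shorter of the two partial bonds and further along at the saddle point.

The RGD1 data set reports no path followed from this saddle point at a DFT level; it assigned the saddle point to this reaction with a trained classifier. The saddle point and the energies are the set's: electronic energies at B3LYP-D3/TZVP in the gas phase, each side as the set optimised it. Ours, at B3LYP-D3(BJ)/def2-SVP on the set's geometries, are the bond orders (Wiberg, IAO basis) and the IAO charges.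

Now the geometry of the ring. In the optimised saddle point, C3-N6 at the transition state, 1.86 Å, and N2-C3, 1.86 Å, are about the same. For the new bond, the blind forecast of 1.75 Å for C3-N6 at the transition state is 0.11 Å shorter than the calculated value and counts as a hit. The forecast of 1.85 Å for N2-C3 is 0.01 Å shorter than the calculated value and counts as a hit.

How far has each bond come? On the shares of change: C3-N6 has made 44% of its change in bond order, and N2-C3 has made 56% of its change in bond order. The bond orders themselves show C3-N6 with a bond order of 0.47 and N2-C3 with a bond order of 0.48. As to which of the two has come further, the blind forecast that C3-N6 would be further along than N2-C3 at the transition state has the numbers leaning against it: they put N2-C3 ahead, though not by enough on every measure for a firm call. Within the amidine part the calculation finds N2-C1 with a bond order of 1.45 at the transition state and C1-N6 with a bond order of 1.53. On the place of the saddle point between the two sides: this is a central transition state.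

Only now the energies. The climb comes out as a 45.6 kcal/mol barrier above the reactant. Regarding that height, the blind forecast of 38.0 kcal/mol for the barrier lies 7.6 kcal/mol under the calculated value. The two sides compare with a reaction energy of 0.0 kcal/mol. The way back has a 45.6 kcal/mol reverse barrier above the product.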